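Bonds to be made and broken are read from the drawing: `[CH:9]#[N+:8][NH-:5].C1CC([CH:7]=[CH2:4])C1>>C1CC([C@@H:7]2[NH:5][N:8]=[CH:9][CH2:4]2)C1`. The step drawn here, read from left to right, is a 1,3-dipolar cycloaddition of a nitrile imine to an alkene. C9-C4 forms and N5-C7 forms, and no bond breaks outright. C9-N8 drops to a double bond, and C4-C7 drops to a single bond. The chain `[CH:9]#[N+:8][NH-:5]` has three heavy atoms: C9 carries one hydrogen and is triply bonded to N8, which bears a formal positive charge, and N5 carries one hydrogen and a formal negative charge. The alkene `[CH2:4]=[CH:7]C1CCC1` has a cyclobutane ring on C7, and C4 is its methylene end. The new bond from C9 joins that methylene end, and the new bond from N5 joins the ring-bearing carbon. In the product `[CH:9]1=[N:8][NH:5][C@@H:7](C2CCC2)[CH2:4]1` the formal charges are gone, and C7 is a stereocentre bearing the cyclobutane ring, one hydrogen, N5 and C4. A barrier is counted from the separated molecules; nothing was optimised in a solvent model: the gas-phase geometries are kept, and the energy in such a model is computed on them as they are; all barriers rest on electronic energies from B3LYP-D3(BJ)/def2-SVP. For this step a barrier of 3.6 kcal/mol in the gas phase stands beside one of 5.0 kcal/mol in a conductor-like polarizable continuum model of toluene, a shift of +1.4 kcal/mol with the change of medium. In the class as counted, 217 steps, this change of medium moves the barrier by +1.2 kcal/mol in the median; +0.8 kcal/mol to +1.7 kcal/mol covers eight of ten steps; this step belongs to those counted and lies within that span. As for a further step of this class, add 1.2 kcal/mol to the value in the gas phase, and the result estimates that step's barrier in the conductor-like model of toluene; the margin on that is 0.5 kcal/mol, the farthest that the span runs from its median; the margin is as wide as the shift scatters in the class and says nothing of a model's accuracy. Taking this step as the case, 3.6 kcal/mol plus 1.2 kcal/mol is 4.8 kcal/mol; the calculation in the conductor-like model of toluene gives 5.0 kcal/mol, a distance of 0.2 kcal/mol, inside the margin; with nothing added the gap would be 1.4 kcal/mol.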